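`C/C(OC(C)C)=[C:5]1/[CH2:4][C:6](=O)[O:8]1`

A: The reactant holds a four-membered ring. C4 is a methylene group, and it stands between C5 and C6. C6 carries a carbonyl oxygen and is joined to the ring oxygen O8. C5 is bonded to O8 as well, and an exocyclic double bond joins C5 to a carbon bearing a methyl group and an isopropoxy group. The step as drawn is `C/C(OC(C)C)=[C:5]1/[CH2:4][C:6](=O)[O:8]1>>CC(OC(C)C)=[C:5]=[O:8].O=[C:6]=[CH2:4]`.

B: Which bonds change in that drawing?

A: C4-C5 breaks and C6-O8 breaks. C4-C6 rises to a double bond, and O8-C5 rises to a double bond.

B: C4-C5 and C6-O8 share no atom, and each is a ring bond. Where do the groups go?

A: O8 stays on C5 in one product, and that product keeps the methyl and isopropoxy groups. C4 and C6 make up the other product, with the carbonyl oxygen still on C6.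

B: What kind of step is this?

A: The step drawn here, read from left to right, is a [2+2] cycloreversion of a 4-alkylidene beta-lactone to two ketenes.

B: Before we follow the path, what conventions apply to the figures?

A: Energies are given in electronic energy at B3LYP-D3(BJ)/def2-SVP in the gas phase, unless something else is named, and a barrier is counted from the minimum at the reactant end of the path. Also, the bond orders are of Wiberg's kind, in the IAO basis and the charges are IAO charges.

B: Let us walk along the path. Which bonds do we look at?

A: Take C4-C5 and C6-O8 in the ring: at 26% of the stretch of the path in which the bonds change the electronic energy at B3LYP-D3(BJ)/def2-SVP in the gas phase is 39.9 kcal/mol above the minimum at the reactant end of the path, with C4-C5 at 1.52 Å (bond order 0.92), C6-O8 at 1.90 Å (0.51).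

B: Do those two bonds change together, or one after the other?

A: Along the path C6-O8 changes before C4-C5.

B: How high is the barrier for this step?

A: The calculation gives a 48.0 kcal/mol barrier in electronic energy above the minimum at the reactant end of the path at B3LYP-D3(BJ)/def2-SVP in the gas phase. Right beside it stands a 51.9 kcal/mol barrier in electronic energy above the minimum at the reactant end of the path at ωB97M-V/def2-TZVP//B3LYP-D3(BJ)/def2-SVP in the gas phase.

B: Where does the transition state lie?

A: The transition state comes at 47% of the stretch of the path in which the bonds change. Judged by how far the bond changes have come at the transition state, 52% on average (under 40% early, over 60% late), the transition state is central; the per cent of the stretch says where it lies on the way, which is another measure.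

B: At that transition state, which has come further, C4-C5 or C6-O8?

A: At the transition state, C4-C5 is less advanced than C6-O8.

B: Which bond do we look at next?

A: C4-C5 again, with C6-O8 beside it: at 74% of the stretch of the path in which the bonds change the electronic energy at B3LYP-D3(BJ)/def2-SVP in the gas phase is 44.8 kcal/mol above the minimum at the reactant end of the path, with C4-C5 at 1.84 Å (bond order 0.49), C6-O8 at 2.91 Å (0.09). At 74% of that stretch the path is not yet at its end: the energy there lies 13.9 kcal/mol above the minimum at the product end of the path. The step carries a reaction energy of 30.9 kcal/mol in electronic energy between the minima at the two ends of the path at B3LYP-D3(BJ)/def2-SVP in the gas phase.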